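`CO[C@@H:5]1[C:2](=O)[CH:3]=[C:8]1c1ccc(Cl)cc1>>CO/[CH:5]=[C:8](/c1ccc(Cl)cc1)[CH:3]=[C:2]=O`

`CO[C@@H:5]1[C:2](=O)[CH:3]=[C:8]1C1CC1>>CO/[CH:5]=[C:8](/C1CC1)[CH:3]=[C:2]=O`

As drawn, from left to right, either reaction is an electrocyclic ring opening of a cyclobutenone to a vinylketene.

The single change between the two structures is the group on C8: the 4-chlorophenyl member carries a benzene ring with chlorine opposite its point of attachment, and the cyclopropyl member carries a three-membered carbon ring. The rest of the two reactants is the same. Each holds a four-membered carbon ring, in which C2 is bonded to C3, C3 to C8, C8 to C5 and C5 back to C2. C2 is the carbonyl carbon, C3 bears one hydrogen and a double bond to C8, and C5 is a stereocentre that bears one hydrogen and a methoxy group. In both members C2-C5 breaks and no new bond forms, so the ring opens. C2-C3 rises to a double bond, C8-C5 rises to a double bond, and C3-C8 drops to a single bond. The changed group stands on C8, next to C5, an end of the bond that breaks. Each product is an open chain that runs from C5 through C8 and C3 to C2, which ends as the central carbon of the ketene unit. The methoxy group on C5 is drawn trans to the group on C8.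

For either member a barrier is the height above the reactant at its lowest located minimum; a gap is called only where it is larger than 1.0 kcal/mol; the numbers compared are electronic energies in the gas phase; the energies at both levels rest on the geometries optimised at B3LYP-D3(BJ)/def2-SVP.

At B3LYP-D3(BJ)/def2-SVP, the 4-chlorophenyl member has a barrier of 33.2 kcal/mol and the cyclopropyl member one of 34.3 kcal/mol; the 4-chlorophenyl member's is the lower by 1.1 kcal/mol.

The 4-chlorophenyl member comes to a barrier of 37.3 kcal/mol at ωB97M-V/def2-TZVP, the cyclopropyl member to one of 37.0 kcal/mol; with 0.3 kcal/mol between the two, the barriers are too close to call.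

Set against B3LYP-D3(BJ)/def2-SVP, ωB97M-V/def2-TZVP moves the 4-chlorophenyl member's barrier by +4.1 kcal/mol and the cyclopropyl member's by +2.7 kcal/mol; the gap between the two, counted as the cyclopropyl member's barrier less the 4-chlorophenyl member's, changes from +1.1 kcal/mol to -0.3 kcal/mol, by 1.4 kcal/mol.

Over 350 counted pairs, made of 307 reactions of this class, a gap moves by 0.5 kcal/mol in the median where a barrier moves by 3.1 kcal/mol (sizes alone), and by 0.9 kcal/mol or less in eight pairs of ten; 237 of the pairs have a gap that is called at B3LYP-D3(BJ)/def2-SVP: at ωB97M-V/def2-TZVP the order is kept in 192 of these, turned round in none and too close to call in 45; the count takes in this pair too.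

Should a further pair of this class come up, what the gap is at B3LYP-D3(BJ)/def2-SVP serves as the estimate at ωB97M-V/def2-TZVP, and eight of ten stay within 0.9 kcal/mol of that; against a gap's 0.5 kcal/mol, a barrier's own median move is 3.1 kcal/mol: twice as much or more; what is counted is what the change of level does to a pair's gap, not the error of either level.

The gap of this pair moves by 1.4 kcal/mol, which lies beyond the 0.9 kcal/mol that covers eight cases of ten; the 4-chlorophenyl member has the lower barrier at B3LYP-D3(BJ)/def2-SVP; at ωB97M-V/def2-TZVP the two are too close to call.

How often such an estimate holds was counted on some computed cases of the class; for further cases it may hold less often.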